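Let us put the molecule on the board: `CCO[C:3]1=[CH:6][CH:8]=[CH:9][C@@H:1]1[SiH:2](C)C`. We have a five-membered carbon ring, and C1 is its one saturated ring carbon, carrying a hydrogen and the dimethylsilyl group through Si2. We look at the two ring neighbours of C1. On one side sits C3, which bears the ethoxy group; on the other sits C9, which bears only a hydrogen. The silyl group can move to either of them, and these are our two paths.

We write path 2 out: `CCO[C:3]1=[CH:6][CH:8]=[CH:9][C@@H:1]1[SiH:2](C)C>>CCO[C@@:3]1([SiH:2](C)C)[CH:6]=[CH:8][CH:9]=[CH:1]1`. Here Si2-C1 breaks and Si2-C3 forms, C1-C9 and C6-C8 rise to double bonds, and C3-C6 and C8-C9 drop to single bonds. We end at `CCO[C:3]1([SiH:2](C)C)[CH:6]=[CH:8][CH:9]=[CH:1]1`, where C3 carries both the ethoxy group and the silyl group. Path 1 goes the other way round the ring: `CCO[C:3]1=[CH:6][CH:8]=[CH:9][C@@H:1]1[SiH:2](C)C>>CCO[C:3]1=[CH:1][C@@H:9]([SiH:2](C)C)[CH:8]=[CH:6]1`. Again Si2-C1 breaks, but now Si2-C9 forms, C1-C3 and C6-C8 rise to double bonds, and C8-C9 and C3-C6 drop to single bonds. That leaves `CCOC1=C[C@@H]([SiH](C)C)C=C1`, with the ethoxy group on a doubly bonded carbon.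

From the structures alone, what should we look for? The forecaster reasoned that the silyl group on path 1 would arrive at an unsubstituted carbon. It reasoned that the oxygen lone pair would stay conjugated with the ring double bond along that path. On path 2 the ethoxy oxygen should stand in the way of the arriving silicon. The forecaster argued that the receiving carbon would take on partial negative charge at the transition state, and that a lone-pair donor on that carbon would raise the energy. The product of path 2 should also lose the conjugation of the oxygen lone pair with the diene. The forecaster thought that this product would be the less stable isomer, and it argued that its transition state would lie higher as well. The forecaster expected that path 1 would have the lower barrier and guessed a definite size for the gap.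

We fix the convention now: unless something else is named, an energy here is an electronic energy at ωB97M-V/def2-TZVP on geometries from B3LYP-D3(BJ)/def2-SVP in the gas phase, and a barrier is counted from the reactant at its lowest located minimum. On the direction of the fork, the blind forecast that path 1 would have the lower barrier holds: the barrier in electronic energy above the reactant at its lowest located minimum at ωB97M-V/def2-TZVP//B3LYP-D3(BJ)/def2-SVP in the gas phase on path 1, 17.4 kcal/mol, is lower than that on path 2, 19.3 kcal/mol. The blind forecast of 3.0 kcal/mol for the gap by which path 1 would lie below the other, both barriers taken in electronic energy above the reactant at its lowest located minimum at ωB97M-V/def2-TZVP//B3LYP-D3(BJ)/def2-SVP in the gas phase, came out 1.1 kcal/mol too large, which counts as a hit. The barrier in electronic energy above the reactant at its lowest located minimum at ωB97M-V/def2-TZVP//B3LYP-D3(BJ)/def2-SVP in the gas phase of path 1 lies 1.9 kcal/mol below that of path 2, and path 1 is favoured over path 2, of the paths computed.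

We turn to the products of the two paths: the reaction energy in electronic energy between the separate, relaxed molecules of the two sides at ωB97M-V/def2-TZVP//B3LYP-D3(BJ)/def2-SVP in the gas phase on path 2, 11.7 kcal/mol, is higher than that on path 1, 0.5 kcal/mol. Taking the energies straight from the geometry calculation, the barrier in electronic energy above the reactant at its lowest located minimum at B3LYP-D3(BJ)/def2-SVP in the gas phase on path 2, 21.1 kcal/mol, is higher than that on path 1, 19.4 kcal/mol.

Next we walk up to each saddle point and ask where the atoms stand. The bond orders are of Wiberg's kind, in the IAO basis and the charges are IAO charges, at B3LYP-D3(BJ)/def2-SVP. The optimised structure on path 2 has 2.16 Å for Si2-C3 and 2.26 Å for Si2-C1 at the transition state of path 2, and Si2-C1 and Si2-C3 are about equally far along at the transition state of path 2. Path 1 reaches its saddle point with 2.15 Å for Si2-C9 and 2.17 Å for Si2-C1 at the transition state of path 1. The transition state is central in both paths.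

Now we compare the charges at these two saddle points. On the migrating silicon, the charge on Si2 at the transition state of path 2, 0.99 e, and that at the transition state of path 1, 1.00 e, are about the same. At the carbon that silicon is leaving, the charge on C1 at the transition state of path 1, -0.28 e, is more negative than that at the transition state of path 2, -0.25 e.

Does the Si2-C1 distance at the transition state go along with the barrier here?

In this pair the lower barrier in electronic energy above the reactant at its lowest located minimum at ωB97M-V/def2-TZVP//B3LYP-D3(BJ)/def2-SVP in the gas phase goes with the shorter Si2-C1 distance at the transition state.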